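In `Br[c:6]1o[cH:8][cH:1][cH:3]1.Clc1ccccc1[CH:9]=[O:7]>>Clc1ccccc1[C@@H:9]1[C@H:8]2O[C@:6](Br)([CH:3]=[CH:1]2)[O:7]1`, bromine sits on C6 of the furan ring, next to the ring oxygen. That oxygen also joins C8, which carries hydrogen. C9 is the aldehyde carbon, double-bonded to O7 and attached to a benzene ring with chlorine in the ortho position.

The step drawn here, read from left to right, is a hetero-Diels-Alder reaction of a diene with a heterodienophile.

Which bonds change? Two new bonds form, C8-C9 and C6-O7. C9-O7 drops to a single bond, as do C8-C1 and C3-C6, while C1-C3 rises to a double bond. The reacting atoms form a ring of six atoms at the transition state, which is endo.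

Which way should the energy go? The forecaster reasoned that the furan ring would give up its delocalisation and the carbonyl group its pi bond. It judged that these losses would outweigh the two new sigma bonds. It expected the product to lie above the separated molecules. The forecaster thought that neither halogen would be a strong activator. It expected the barrier to be set by that loss of delocalisation against an unactivated aldehyde.

How high is the barrier? For the numbers that follow, unless the sentence names something else, read every energy as electronic energy at ωB97M-V/def2-TZVP on geometries from B3LYP-D3(BJ)/def2-SVP in the gas phase and every barrier as measured from the separated molecules. The calculation gives a barrier of 22.0 kcal/mol above the separated molecules, in electronic energy at ωB97M-V/def2-TZVP//B3LYP-D3(BJ)/def2-SVP in the gas phase. The blind forecast of 32.0 kcal/mol for the barrier in electronic energy above the separated molecules at ωB97M-V/def2-TZVP//B3LYP-D3(BJ)/def2-SVP in the gas phase turned out 10.0 kcal/mol too high.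

What happens to this number as the kind of energy changes? Next comes a barrier of 23.1 kcal/mol above the separated molecules, in electronic energy with zero-point energy at ωB97M-V/def2-TZVP//B3LYP-D3(BJ)/def2-SVP in the gas phase.

The enthalpy of activation is the heat content of the saddle point minus that of the starting molecules, with vibrational and thermal terms included at constant pressure. This quantity comes to a barrier of 22.4 kcal/mol above the separated molecules, in enthalpy at ωB97M-V/def2-TZVP//B3LYP-D3(BJ)/def2-SVP in the gas phase.

Free energy brings a barrier of 36.8 kcal/mol above the separated molecules, in free energy (harmonic, 1 atm) at ωB97M-V/def2-TZVP//B3LYP-D3(BJ)/def2-SVP in the gas phase. With the low modes treated separately, the step shows a barrier of 37.7 kcal/mol above the separated molecules, in free energy (low modes after Grimme, 1 atm) at ωB97M-V/def2-TZVP//B3LYP-D3(BJ)/def2-SVP in the gas phase. The change of standard state gives a barrier of 34.9 kcal/mol above the separated molecules, in free energy (harmonic, 1 M) at ωB97M-V/def2-TZVP//B3LYP-D3(BJ)/def2-SVP in the gas phase. For the low-mode treatment, that same change gives a barrier of 35.8 kcal/mol above the separated molecules, in free energy (low modes after Grimme, 1 M) at ωB97M-V/def2-TZVP//B3LYP-D3(BJ)/def2-SVP in the gas phase.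

Where does the count start? The path itself begins at the complex of the two partners, and from that minimum the calculation finds a barrier of 27.8 kcal/mol above the complex of the two partners, in electronic energy at ωB97M-V/def2-TZVP//B3LYP-D3(BJ)/def2-SVP in the gas phase. The free-energy count from there stands at a barrier of 31.6 kcal/mol above the complex of the two partners, in free energy (harmonic, 1 atm) at ωB97M-V/def2-TZVP//B3LYP-D3(BJ)/def2-SVP in the gas phase.

How far apart do the two zeros lie? Counted from the complex of the two partners the barrier in electronic energy at B3LYP-D3(BJ)/def2-SVP in the gas phase is 8.1 kcal/mol higher than counted from the separated molecules. One caution: in a basis of this size each partner borrows the other's basis functions once the two are close, which lowers the complex and the transition state by a few kcal/mol against the separated molecules (basis-set superposition).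

Where does the step lead? The path ends with a 5.5 kcal/mol reaction energy between the minima at the two ends of the path, in electronic energy at ωB97M-V/def2-TZVP//B3LYP-D3(BJ)/def2-SVP in the gas phase. The same minima show a 13.6 kcal/mol reaction energy between the minima at the two ends of the path, in electronic energy at B3LYP-D3(BJ)/def2-SVP in the gas phase. The step has a -0.4 kcal/mol reaction energy between the separate, relaxed molecules of the two sides, in electronic energy at ωB97M-V/def2-TZVP//B3LYP-D3(BJ)/def2-SVP in the gas phase. The blind forecast of 4.0 kcal/mol for the reaction energy in electronic energy between the separate, relaxed molecules of the two sides at ωB97M-V/def2-TZVP//B3LYP-D3(BJ)/def2-SVP in the gas phase turned out 4.4 kcal/mol too high.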